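`CC[C:2]#[N+:7][CH2-:3].CS[CH:4]=[CH2:9]`

The bonds to make are C2-C4 and C3-C9, in `CC[C:2]#[N+:7][CH2-:3].CS[CH:4]=[CH2:9]>>CC[C:2]1=[N:7][CH2:3][CH2:9][C@H:4]1SC`. The step drawn here, read from left to right, is a 1,3-dipolar cycloaddition of a nitrile ylide to an alkene. In the ylide, C2 carries the ethyl group and is drawn triple-bonded to N7, which holds the formal positive charge; N7 is also joined to C3, a methylene end with the formal negative charge. The alkene is methyl vinyl sulfide: C4 carries the methylthio group and one hydrogen, and C9 is the terminal methylene. C4-C9 drops to a single bond. New in the product is a five-membered ring of C2, N7, C3, C9 and C4, with a double bond between C2 and N7 and no formal charges. C2 now bears the ethyl group and the ring bond to C4, C3 and C9 are ring methylenes, and C4 is a drawn stereocentre bearing the methylthio group and one hydrogen. Both barriers are electronic energies in the gas phase, counted from the separated molecules, on geometries from B3LYP-D3(BJ)/def2-SVP. 7.9 kcal/mol at M06-2X/def2-TZVP, 7.4 kcal/mol at ωB97M-V/def2-TZVP: this step's barrier moves by -0.5 kcal/mol between the two. The 105 steps of its class computed alike show -0.2 kcal/mol in the median for that change, eight of ten between -0.5 kcal/mol and +0.1 kcal/mol: this step lies at the lower edge of that span. The class's median move is small, -0.2 kcal/mol, so it is the allowance that counts; for a next step of this class computed alike, add the class's median to its barrier at M06-2X/def2-TZVP and allow 0.3 kcal/mol either way for the barrier at ωB97M-V/def2-TZVP: eight of ten or more of the counted steps lay inside. For this step the sum of 7.9 kcal/mol and the median is 7.7 kcal/mol; the barrier at ωB97M-V/def2-TZVP is 7.4 kcal/mol, 0.3 kcal/mol away, within the allowance; without the median the distance is 0.5 kcal/mol. This step is one of the 105 steps counted.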